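`C[c:1]1[n:8][n:4][cH:2][n:11][n:10]1.[CH2:7]=[CH2:6]`

The question is what the exchange of a hydrogen on C7 for a pentafluoroethyl group does to the barrier for adding an alkene across the ring of `C[c:1]1[n:8][n:4][cH:2][n:11][n:10]1`. In the ring as drawn, C1 carries a methyl group and C2 carries a hydrogen, with two nitrogens between them on each side. The parent reaction is `C[c:1]1[n:8][n:4][cH:2][n:11][n:10]1.[CH2:7]=[CH2:6]>>C[C@@:1]12[N:8]=[N:4][C@@H:2]([N:11]=[N:10]1)[CH2:6][CH2:7]2`. The alkene there is `[CH2:7]=[CH2:6]`, and in the other member it is `[CH2:6]=[CH:7]C(F)(F)C(F)(F)F`. The new group stands on C7 itself, an atom that gains a bond, and C7 is the carbon that bonds to C1, the ring atom with the methyl group. C6 keeps its two hydrogens in both members. Two bonds form, C1-C7 and C2-C6, so the two alkene carbons bridge C1 and C2. The C7-C6 bond drops to a single bond, and N8-N4 and N10-N11 each rise to a double bond.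

The forecaster reasoned that the four ring nitrogens leave the ring poor in electrons, with the alkene supplying its filled orbital. The five fluorines were expected to pull density out of the alkene and to weaken that interaction at the transition state. The forecaster reasoned that the group on C7 must also pass the methyl on C1 on its way in. The forecaster expected the hydrogen member to have the lower barrier and guessed a size for the gap.

Unless something else is named, an energy here is an electronic energy at ωB97M-V/def2-TZVP on geometries from B3LYP-D3(BJ)/def2-SVP in the gas phase, and a barrier is counted from the separated molecules. The blind forecast that the hydrogen member would have the lower barrier holds: the barrier in electronic energy above the separated molecules at ωB97M-V/def2-TZVP//B3LYP-D3(BJ)/def2-SVP in the gas phase for the hydrogen member, 12.3 kcal/mol, is lower than that for the pentafluoroethyl member, 17.1 kcal/mol. On the size of the gap, the blind forecast of 4.0 kcal/mol for the gap by which the hydrogen member would lie below the other, both barriers taken in electronic energy above the separated molecules at ωB97M-V/def2-TZVP//B3LYP-D3(BJ)/def2-SVP in the gas phase, came out 0.8 kcal/mol too small, which counts as a hit. With the pentafluoroethyl group on C7, the calculation finds that the barrier in electronic energy above the separated molecules at ωB97M-V/def2-TZVP//B3LYP-D3(BJ)/def2-SVP in the gas phase of the pentafluoroethyl member lies 4.8 kcal/mol above that of the hydrogen member.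

The group stands on C7, and the bond to look at is C1-C7. In the optimised structures, C1-C7 at the transition state of the pentafluoroethyl member, 2.25 Å, is longer than that bond at the transition state of the hydrogen member, 2.17 Å. The bond at the methylene end is C2-C6. C2-C6 at the transition state of the hydrogen member, 2.13 Å, is longer than that bond at the transition state of the pentafluoroethyl member, 2.06 Å. Within each member, C2-C6 at the transition state of the hydrogen member, 2.13 Å, is shorter than C1-C7, 2.17 Å, and C2-C6 at the transition state of the pentafluoroethyl member, 2.06 Å, is shorter than C1-C7, 2.25 Å.

The bond orders are of Wiberg's kind, in the IAO basis, at B3LYP-D3(BJ)/def2-SVP. In those terms, at the transition state of the hydrogen member, C2-C6 and C1-C7 are about equally far along. The two members are about the same in the share of its change in bond order that C1-C7 has made and the share of its change in bond order that C2-C6 has made, all at the transition state. The transition state is early in both members. The step ends in the bridged products, and the reaction energy in electronic energy between the separate, relaxed molecules of the two sides at ωB97M-V/def2-TZVP//B3LYP-D3(BJ)/def2-SVP in the gas phase for the pentafluoroethyl member, -23.0 kcal/mol, is higher than that for the hydrogen member, -27.8 kcal/mol.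

Does the C2-C6 distance at the transition state go along with the barrier in this pair?

In this pair the lower barrier in electronic energy above the separated molecules at ωB97M-V/def2-TZVP//B3LYP-D3(BJ)/def2-SVP in the gas phase goes with the longer C2-C6 distance at the transition state.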